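In `Clc1ccc([N:8]=[N+:7]=[N-:2])cc1.C/[CH:6]=[CH:9]\C=O>>C[C@H:6]1[N:8](c2ccc(Cl)cc2)[N:7]=[N:2][C@H:9]1C=O` two bonds have to form, N8-C6 and N2-C9, and none has to break outright. C6-C9 drops to a single bond, and N8-N7 drops to a single bond as well. The new ring holds five atoms: C6, N8, N7, N2 and C9.

The second member of this pair keeps the other molecule, `C/[CH:6]=[CH:9]\C=O`, as it is and replaces the azide partner with `[N-:2]=[N+:7]=[N:8]c1c(F)c(F)c(F)c(F)c1F`. The 4-chlorophenyl group gives way to the pentafluorophenyl group. That group sits directly on N8, one of the atoms that gains a bond. What has to be known? Does a change on N8 touch the barrier at all, and by how much? Does it reach N8-C6 alone, or N2-C9 as well, at the other end of the three-nitrogen chain?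

What follows is electronic energy at ωB97M-V/def2-TZVP on geometries from B3LYP-D3(BJ)/def2-SVP in the gas phase, with each barrier counted from the separated molecules, wherever nothing else is named. How high is the barrier in each member? In the calculation, going from the 4-chlorophenyl member to the pentafluorophenyl member lowers the barrier in electronic energy above the separated molecules at ωB97M-V/def2-TZVP//B3LYP-D3(BJ)/def2-SVP in the gas phase by 1.9 kcal/mol, from 16.5 kcal/mol to 14.6 kcal/mol.

A barrier is one number for a whole step. What has to be known next is where the bonds stand at each transition state. The bond orders are of Wiberg's kind, in the IAO basis, at B3LYP-D3(BJ)/def2-SVP. Start at N8, where the change sits: how long is N8-C6 beside N2-C9? N8-C6 at the transition state of the 4-chlorophenyl member, 2.07 Å, is shorter than N2-C9, 2.18 Å. For the other member, N2-C9 at the transition state of the pentafluorophenyl member, 2.17 Å, is longer than N8-C6, 2.08 Å.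

Length is one measure, and progress in bond order is another. Has one bond come further than its partner? At the transition state of the 4-chlorophenyl member, N8-C6 and N2-C9 are about equally far along, and N8-C6 and N2-C9 are about equally far along at the transition state of the pentafluorophenyl member. Set side by side, the two members are about the same in the N8-C6 distance, the N2-C9 distance, the share of its change in bond order that N8-C6 has made and the share of its change in bond order that N2-C9 has made, all at the transition state.

Where on the path do these saddle points stand? The transition state is early in both members.

And where does the step end? The 4-chlorophenyl member comes to a reaction energy of -27.9 kcal/mol in electronic energy between the separate, relaxed molecules of the two sides at ωB97M-V/def2-TZVP//B3LYP-D3(BJ)/def2-SVP in the gas phase for the 4-chlorophenyl member. The pentafluorophenyl member comes to a reaction energy of -28.9 kcal/mol in electronic energy between the separate, relaxed molecules of the two sides at ωB97M-V/def2-TZVP//B3LYP-D3(BJ)/def2-SVP in the gas phase for the pentafluorophenyl member.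

One check remains for a sceptic: how far does the barrier gap hang on the method used? The barrier in electronic energy above the separated molecules at B3LYP-D3(BJ)/def2-SVP in the gas phase for the 4-chlorophenyl member, 11.1 kcal/mol, is higher than that for the pentafluorophenyl member, 9.2 kcal/mol.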